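Look at the structures as drawn: `c1(C(N[C@@H]2CC[N:4]3[C@H](CCC[C@H]3c3ccccc3)C2)=O)cc(c(cc1OC)N)Cl.[CH3:8][Br:3]>>COc1cc(N)c(Cl)cc1C(=O)N[C@@H]1CC[N@+:4]2([CH3:8])[C@H](CCC[C@H]2c2ccccc2)C1.[Br-:3]`. N4 is bonded to three carbons, all of them ring atoms. One of those carbons bears a phenyl group, and another is the carbon where the two rings are fused. C8 is a methyl carbon: three hydrogens and Br3 sit on it. The chloro, methoxy and amino groups on the benzene ring and the amide link keep all their bonds. The step is a substitution of halide by a tertiary amine. Which bonds change? N4-C8 forms and C8-Br3 breaks. In the product N4 bears a positive formal charge, and Br3 stands alone as bromide.

Now, what is the barrier of this step? You can quote several numbers for one and the same saddle point, and each of them is correct. Which kind of energy do you mean, and from which zero do you count? Take one setting first: gas-phase electronic energy is meant, measured from the separated molecules, if nothing else is said. The source of both energies and geometries is OrbMol v2, which is a neural network potential. How high is the saddle point, then? The step shows a 23.1 kcal/mol barrier, in electronic energy, above the separated molecules. The path was traced from a single starting conformer.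

Now change the kind of energy. What does the treatment of low modes after Grimme do? It places each vibration between an oscillator and a free rotor, and the softer the vibration, the closer to the rotor. The barrier from the isolated molecules grows by 14.6 kcal/mol when free energy (298 K, 1 atm, Grimme's treatment of low modes) takes the place of electronic energy. The step now shows a 37.7 kcal/mol barrier, in free energy, above the separated molecules.

And the zero of the count? With two partners you have two zeros to choose from. From the two partners' complex the electronic barrier is 6.4 kcal/mol higher than from the isolated molecules. The electronic figure is then a 29.5 kcal/mol barrier, in electronic energy, above the complex of the two partners. The free-energy figure is a 32.2 kcal/mol barrier, in free energy, above the partners' complex. The potential stands in for ωB97M-V in def2-TZVPD.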